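`CC[CH:7]=[C:3]=O.FC=[C:5]=[O:8]`

An ethyl group and a hydrogen sit on C7 of `CC[CH:7]=[C:3]=O`, and C7 is double-bonded to the ketene carbon C3, which also carries a doubly bonded oxygen. In `FC=[C:5]=[O:8]` the ketene carbon C5 carries O8, and the carbon double-bonded to C5 bears a fluorine and a hydrogen. The right side is drawn as `CC[C@H:7]1[C:3](=O)[O:8]/[C:5]1=C\F`. As drawn, from left to right, this step is a [2+2] cycloaddition of two ketenes to a 4-alkylidene beta-lactone (the diketene type).

Which atoms of the two ketenes become joined? Every atom of both molecules stays in the product, and no atom shifts from one carbon to another. Two bonds form, and each runs from one ketene to the other. C7 of the ethyl ketene bonds to C5 of the fluoro ketene, and C7-C5 is the new carbon-carbon bond. C3 of the ethyl ketene bonds to O8 of the fluoro ketene, and C3-O8 is the new carbon-oxygen bond.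

What becomes of the double bonds at the two ketene carbons? Each of these carbons has two double bonds as drawn, and one of them changes in each molecule. In the ethyl ketene, C7-C3 drops to a single bond. In the fluoro ketene, C5-O8 drops to a single bond.

What does the product hold that neither ketene had? It holds a four-membered ring of C7, C3, O8 and C5. C3 now bears a carbonyl oxygen outside the ring, and O8 links C3 to C5. C5 bears an exocyclic double bond to the carbon with the fluorine and the hydrogen. C7 bears the ethyl group and a hydrogen, and it is now a drawn stereocentre.

Electronic energies in the gas phase, barriers from the separated molecules; both levels on geometries from B3LYP-D3(BJ)/def2-SVP. Between B3LYP-D3(BJ)/def2-SVP and B3LYP-D3(BJ)/def2-TZVP this step's barrier moves by +0.5 kcal/mol: from 7.6 kcal/mol to 8.1 kcal/mol. Of its class 266 steps are computed alike: for them that move has a median of +2.5 kcal/mol, and eight of ten lie between +1.2 kcal/mol and +3.4 kcal/mol: this step lies under the lower end of that span. The barrier at B3LYP-D3(BJ)/def2-SVP with the class's median added came within 1.3 kcal/mol of the barrier at B3LYP-D3(BJ)/def2-TZVP in eight of ten or more of these steps: allow for as much on a next step of the class. On this step itself 7.6 kcal/mol with the median added gives 10.1 kcal/mol, 2.0 kcal/mol from the 8.1 kcal/mol at B3LYP-D3(BJ)/def2-TZVP: outside that allowance.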